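The ring in which the bonds change holds five atoms, and the cyclopropyl member can serve as the drawing for all four: `CN(C)C(=O)[CH:2]=[N+:6]=[N-:4].C1CC1[C:1]#[CH:7]>>CN(C)C(=O)[C@H:2]1[N:6]=[N:4][C:1](C2CC2)=[CH:7]1`. Three of those atoms, C2, N6 and N4, belong to the diazo partner `CN(C)C(=O)[CH:2]=[N+:6]=[N-:4]`, the same molecule throughout the series. The other two, C7 and C1, are the alkyne carbons of `[CH:7]#[C:1]C1CC1`. C2-C7 forms and N4-C1 forms, and these two new bonds close the ring. C2-N6 drops to a single bond, and the triple bond C7-C1 of the alkyne is drawn as a double bond in the product, while N6 and N4 stay joined by a double bond as drawn.

What differs between the members sits on C1, the alkyne carbon that takes up N4, directly on the ring; C7 bears a hydrogen in every member. The cyclopropyl group is tied to C1 through a ring carbon. In `[CH:7]#[C:1]COC` a methoxymethyl group stands there, with a methylene carbon between C1 and the oxygen, and `[CH:7]#[C:1]C` has a methyl group. In `[CH:7]#[C:1]OCC` the ethoxy group binds C1 through oxygen. As drawn, then, three members have carbon on C1 and one has oxygen there, while the ring at the transition state has five atoms in every member.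

Two questions stand open. How high is the climb in each member, and which other quantity moves along with it from member to member? Here the level is ωB97M-V/def2-TZVP//B3LYP-D3(BJ)/def2-SVP in the gas phase, energies are told in electronic energy and a barrier is measured from the separated molecules, save where something else is named. The calculation ranks the members in rising order of the barrier in electronic energy above the separated molecules at ωB97M-V/def2-TZVP//B3LYP-D3(BJ)/def2-SVP in the gas phase: the methoxymethyl member, 18.8 kcal/mol; the cyclopropyl member, 20.7 kcal/mol; the methyl member, 21.8 kcal/mol, and the ethoxy member, 22.3 kcal/mol, about the same.

Now the reaction energy, which compares the two sides of each drawing. Between those two sides the members stand in rising order of the reaction energy in electronic energy between the separate, relaxed molecules of the two sides at ωB97M-V/def2-TZVP//B3LYP-D3(BJ)/def2-SVP in the gas phase: the ethoxy member, -58.8 kcal/mol; the methoxymethyl member, -51.9 kcal/mol; the cyclopropyl member, -50.5 kcal/mol, and the methyl member, -50.2 kcal/mol, about the same. Does the reaction energy go along with the barrier here?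

Among the four members, in two of the four pairs that differ in both, the lower barrier in electronic energy above the separated molecules at ωB97M-V/def2-TZVP//B3LYP-D3(BJ)/def2-SVP in the gas phase goes with the lower reaction energy between the separate, relaxed molecules of the two sides, in the other two with the higher: the two do not go one way together; in one further pair the barrier differs though the reaction energy does not.

Next comes the distance from N4 to C1 at the transition state: how long is it in each member? The optimised structures place the members in rising order of the length of N4-C1 at the transition state: the methyl member, 2.30 Å; the cyclopropyl member, 2.34 Å, and the methoxymethyl member, 2.35 Å, about the same; the ethoxy member, 2.40 Å. Does that distance go along with the barrier?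

Among the four members, in two of the four pairs that differ in both, the lower barrier in electronic energy above the separated molecules at ωB97M-V/def2-TZVP//B3LYP-D3(BJ)/def2-SVP in the gas phase goes with the shorter N4-C1 distance at the transition state, in the other two with the longer: the two do not go one way together; in one further pair the barrier differs though that distance does not.

Two matters remain, how far the bonds have come and where the charge sits; the charges are IAO charges and the bond orders are of Wiberg's kind, in the IAO basis, at B3LYP-D3(BJ)/def2-SVP. As for the position on the path, the transition state is early in all four members. How far have C2-C7 and N4-C1 come between them? On average the two forming bonds stand at 27% of their change in bond order at the transition state of the cyclopropyl member, and on average the two forming bonds stand at 27% of their change in bond order at the transition state of the methoxymethyl member. In the remaining pair, on average the two forming bonds stand at 28% of their change in bond order at the transition state of the methyl member, and on average the two forming bonds stand at 25% of their change in bond order at the transition state of the ethoxy member.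

What of C1 itself, the atom that carries the varied group? In the calculation it bears -0.06 e on C1 at the transition state of the cyclopropyl member and -0.08 e on C1 at the transition state of the methoxymethyl member. Beside these stand -0.05 e on C1 at the transition state of the methyl member and 0.10 e on C1 at the transition state of the ethoxy member. Does the charge on C1 go along with the barrier here?

Among the four members, in every pair that differs in both, the lower barrier in electronic energy above the separated molecules at ωB97M-V/def2-TZVP//B3LYP-D3(BJ)/def2-SVP in the gas phase goes with the more negative charge on C1 at the transition state; in two further pairs the barrier differs though that charge does not.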